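The groups at the reacting atoms can be read off the drawing `O=[C:9]=[CH2:4].CC(C)(C(F)(F)F)[C:1]#[CH:6]>>CC(C)(C(F)(F)F)[C:1]1=[CH:6][CH2:4][C:9]1=O`: C4 is a methylene end bearing two hydrogens, C9 carries the oxygen, C6 is the alkyne end with one hydrogen, and C1 bears a quaternary carbon with two methyl groups and a trifluoromethyl group. As drawn, from left to right, this step is a [2+2] cycloaddition of a ketene with an alkyne to a cyclobutenone. The left side holds two separate molecules. In the ketene `O=[C:9]=[CH2:4]`, C9 is doubly bonded to C4 and to the oxygen. In the alkyne `CC(C)(C(F)(F)F)[C:1]#[CH:6]`, C1 and C6 share a triple bond. The right side holds one molecule, the cyclobutenone `CC(C)([C:1]1=[CH:6][CH2:4][C:9]1=O)C(F)(F)F`, which contains a four-membered carbon ring. Two bonds form. C4-C6 is a new bond from the methylene end of the ketene to the hydrogen-bearing end of the alkyne. C9-C1 is a new bond from the central ketene carbon to the substituted end of the alkyne. Between the atoms that were already joined, C4-C9 drops to a single bond, and C1-C6 changes from a triple bond to a double bond. In the drawn product, the quaternary carbon stands on C1, directly bonded to the ring position that carries the oxygen, while the lone alkyne hydrogen stands on C6, directly bonded to the methylene carbon C4. The class is one in which two molecules become one; each reaction energy is the difference between the separate, relaxed molecules of the two sides: what the product side has, less what the reactant side has; the level is B3LYP-D3(BJ)/def2-SVP in the gas phase, for geometries and harmonic frequencies too; free energies are for ideal gases at 298.15 K, each species at 1 atm. The electronic reaction energy of this step, -44.1 kcal/mol, becomes -27.3 kcal/mol in free energy: the correction amounts to +16.8 kcal/mol. +12.9 kcal/mol is the entropy term by itself: two freely moving molecules have become one, which trades translation and rotation for vibration; zero-point energy and thermal enthalpy make up the other +3.9 kcal/mol of the correction. Across all classes, over 22,021 computed steps in which two molecules become one (none larger than 28 non-hydrogen atoms), the median correction is +18.1 kcal/mol, four in five from +16.1 kcal/mol to +19.7 kcal/mol; where no class is known, add 18.1 kcal/mol to the electronic reaction energy and keep a margin of 2.0 kcal/mol. The margin is too narrow for some kinds of joining, though, whose correction is only about 15 kcal/mol. Among 76 counted steps of this class the median correction is +15.9 kcal/mol; +15.0 kcal/mol to +17.3 kcal/mol holds four in five; the step told here stands inside that range. The class's rule gives a further step's reaction energy in free energy as its electronic reaction energy plus 15.9 kcal/mol, give or take 1.4 kcal/mol, as far as that range reaches from the median; such a margin covers the correction alone and says nothing of how accurate either reaction energy is. The coarser rule, worked on this step, gives -26.0 kcal/mol where the calculation has -27.3 kcal/mol: 1.3 kcal/mol apart, inside the coarser rule's margin of 2.0 kcal/mol. The class's rule yields -44.1 kcal/mol plus 15.9 kcal/mol, that is -28.2 kcal/mol, and leaves 0.9 kcal/mol to the computed -27.3 kcal/mol: inside the class's margin of 1.4 kcal/mol; the nearer estimate is the class's.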